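Look at the chain of `C/[CH:1]=[CH:8]/[CH2:4][CH2:9]/[CH:6]=[CH:2]/Cl` as it is drawn. You see two double bonds, C1-C8 and C6-C2, linked through the two methylene carbons C4 and C9. What sits on the ends? A methyl group on C1 and a chlorine on C2. In the product `C[C@@H:1]([CH:8]=[CH2:4])[C@@H:2](Cl)[CH:6]=[CH2:9]` these two carbons are joined to each other.

Which bonds must change? C1-C2 forms and C4-C9 breaks. C8-C4 rises to a double bond, and so does C9-C6. C1-C8 drops to a single bond, and so does C6-C2. The reacting atoms form a ring of six atoms at the saddle point, in a chair shape.

What would you say of the energies with no computer at hand? The forecaster reasoned that the methyl group and the chlorine should each stabilise the termini at the saddle point. It reasoned that a product of greater energy should push the barrier the other way. The forecaster judged the two disubstituted double bonds of the reactant to be more stable than the two terminal ones of the product. It thought that the chlorine would give up its conjugation with a double bond on moving to an allylic carbon. The product was therefore expected to lie above the reactant.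

Now you need a convention: what follows is electronic energy at ωB97M-V/def2-TZVP on geometries from B3LYP-D3(BJ)/def2-SVP in the gas phase wherever nothing else is named, with each barrier counted from the reactant at its lowest located minimum. For this rearrangement the calculation finds a 39.6 kcal/mol barrier in electronic energy above the reactant at its lowest located minimum at ωB97M-V/def2-TZVP//B3LYP-D3(BJ)/def2-SVP in the gas phase. On the height of the saddle point, the blind forecast of 34.0 kcal/mol for the barrier in electronic energy above the reactant at its lowest located minimum at ωB97M-V/def2-TZVP//B3LYP-D3(BJ)/def2-SVP in the gas phase lies 5.6 kcal/mol under the calculated value. The two sides of the equation are separated by a 1.2 kcal/mol reaction energy in electronic energy between the separate, relaxed molecules of the two sides at ωB97M-V/def2-TZVP//B3LYP-D3(BJ)/def2-SVP in the gas phase. The blind forecast of 7.0 kcal/mol for the reaction energy in electronic energy between the separate, relaxed molecules of the two sides at ωB97M-V/def2-TZVP//B3LYP-D3(BJ)/def2-SVP in the gas phase lies 5.8 kcal/mol over the calculated value.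

From where else can you count? Following the path back from the saddle point to its own minimum gives a 39.5 kcal/mol barrier in electronic energy above the minimum at the reactant end of the path at ωB97M-V/def2-TZVP//B3LYP-D3(BJ)/def2-SVP in the gas phase.

And what do other levels make of the same structures? Side by side, on the geometries optimised at B3LYP-D3(BJ)/def2-SVP, the saddle point's and those of the minima on both sides, the barrier in electronic energy above the reactant at its lowest located minimum in the gas phase comes to 33.4 kcal/mol at B3LYP-D3(BJ)/def2-SVP, 37.8 kcal/mol at M06-2X/def2-TZVP, 35.9 kcal/mol at PBE0-D3(BJ)/def2-TZVP and 39.6 kcal/mol at ωB97M-V/def2-TZVP. Against the geometry's own level, in electronic energy in the gas phase, the change from B3LYP-D3(BJ)/def2-SVP to M06-2X/def2-TZVP//B3LYP-D3(BJ)/def2-SVP raises the barrier, counted from the reactant at its lowest located minimum, by 4.4 kcal/mol. For the remaining functional, in electronic energy in the gas phase, the change from B3LYP-D3(BJ)/def2-SVP to PBE0-D3(BJ)/def2-TZVP//B3LYP-D3(BJ)/def2-SVP raises the barrier, counted from the reactant at its lowest located minimum, by 2.4 kcal/mol.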